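`CN[C:7]#[N:5].C[O:2][CH:6](C)[CH3:4]`

Let us take the groups one at a time. C7 is the carbon of a cyano group, and a methylamino group sits on it; N5, at the other end of that triple bond, carries nothing else. The other molecule is the ether `C[O:2][CH:6](C)[CH3:4]`. In it, O2 carries a methyl group on one side and C6 on the other. C6 bears a hydrogen, a methyl group and C4, which is a methyl carbon too, and H4 is one of the three hydrogens on C4. With `CNC#N` as the partner, the whole reaction on the board is `CN[C:7]#[N:5].C[O:2][CH:6](C)[CH3:4]>>C[CH:6]=[CH2:4].CN/[C:7](=[N:5]/[H])[O:2]C`.

Now we read across the arrow. On the right, O2 with its methyl group stands on C7, and the former H4 stands on N5. The methylamino group stays on C7 in `[H]/[N:5]=[C:7](/NC)[O:2]C`, and C6 and C4 end up in `[CH2:4]=[CH:6]C`. So two bonds form, H4-N5 and O2-C7, and two break, C4-H4 and C6-O2. C6-C4 rises to a double bond, and C7-N5, drawn triple on the left, is drawn double on the right. Count the atoms that take part, H4, N5, C7, O2, C6 and C4, and the transition state has a ring of six atoms.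

What should such a step cost? The forecaster reasoned that the carbon-oxygen bond of the ether would be strong and hard to break. It thought the nitrile carbon would be only modestly electrophilic and the nitrile nitrogen would be a weak base. It argued that no good leaving group would be on hand.

And in what sequence should the bonds move? The forecaster reasoned that C6 could carry some positive charge once C6-O2 lengthened. It reasoned that the departing oxygen would be pulled toward C7. It argued that H4 should move to N5 only once C6 had become electron-poor, so C6-O2 would change ahead of H4-N5. It concluded that the transition state would be central and that the path would run in two stages.

Now we walk the path from the reactant end. The level is B3LYP-D3(BJ)/def2-SVP in the gas phase and the energies are given in electronic energy, unless something else is named; a barrier is counted from the complex of the two partners. The charges are IAO charges and the bond orders are of Wiberg's kind, in the IAO basis. We keep our eyes on the four bonds we named, the two that form and the two that break. 1% into the stretch of the path in which the bonds change, the electronic energy at B3LYP-D3(BJ)/def2-SVP in the gas phase stands at 22.9 kcal/mol above the complex of the two partners; H4-N5 is 1.93 Å long (bond order 0.04), O2-C7 is 2.16 Å long (0.09), C4-H4 is 1.09 Å long (0.91), C6-O2 is 1.48 Å long (0.91).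

Next we look at the ring of six atoms at the top of the climb. Where on the path does that structure lie? The transition state comes at 59% of the stretch of the path in which the bonds change. 59% into the stretch of the path in which the bonds change, the electronic energy at B3LYP-D3(BJ)/def2-SVP in the gas phase stands at 66.4 kcal/mol above the complex of the two partners; H4-N5 is 1.44 Å long (bond order 0.33), O2-C7 is 1.68 Å long (0.54), C4-H4 is 1.28 Å long (0.54), C6-O2 is 1.96 Å long (0.40). At 59% of that stretch the path is not yet at its end: the energy there lies 68.2 kcal/mol above the minimum at the product end of the path. Overall we have a reaction energy of -1.8 kcal/mol in electronic energy between the minima at the two ends of the path at B3LYP-D3(BJ)/def2-SVP in the gas phase.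

How high is this step in the calculation? It finds a barrier in electronic energy above the complex of the two partners at B3LYP-D3(BJ)/def2-SVP in the gas phase that comes to 66.4 kcal/mol. Beside it stands a barrier in electronic energy above the complex of the two partners at ωB97M-V/def2-TZVP//B3LYP-D3(BJ)/def2-SVP in the gas phase that comes to 72.8 kcal/mol. For that height, the blind forecast of 48.0 kcal/mol for the barrier in electronic energy above the complex of the two partners at B3LYP-D3(BJ)/def2-SVP in the gas phase was 18.4 kcal/mol too low. The blind forecast that the transition state would be central holds: judged by how far the bond changes have come, the transition state is central.

Do the bonds change together or one after the other? We can place each of the four on the stretch of the path, the breaking pair and then the forming pair. C6-O2 reaches half of its change at 56% of the stretch of the path in which the bonds change, and C4-H4 reaches half of its change at 60% of that stretch. O2-C7 reaches half of its change at 57% of that stretch, and H4-N5 reaches half of its change at 63% of that stretch. The blind forecast that C6-O2 would change before H4-N5 along the path has the numbers leaning its way: they put C6-O2 ahead, though not by enough on every measure for a firm call.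

The shape of the whole path comes next. The forecast that the path would run in two stages does not hold: the path runs in one stage.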